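I read the drawing first: `[n:4]1cc(cc(c1)Cc1csnc1-c1ccccc1)C.[Br:5][CH2:3]c1ccc(cc1)F>>c1c(c(-c2ccccc2)ns1)Cc1c[n+:4](cc(c1)C)[CH2:3]c1ccc(cc1)F.[Br-:5]`. N4 is the nitrogen of a six-membered ring. The ring carbons on either side of N4 carry hydrogen only. Beyond them, one ring carbon bears a methyl group and another bears a methylene link to a phenyl-substituted five-membered ring holding sulfur and nitrogen. C3 is a methylene carbon; it bears Br5 and a fluorophenyl ring. Two bonds change: N4-C3 forms and C3-Br5 breaks. In the product N4 carries a positive formal charge and Br5 is a bromide ion.

The drawing shows a substitution of halide by the ring nitrogen of a pyridine-type heteroarene.

How large is the barrier? Which kind of energy do I quote? From where do I count it?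

Before any number, I fix this: the zero is the separate molecules, with gas-phase electronic energy, where nothing else is named. The origin of the structures and energies is a neural network potential, OrbMol v2.

The bare electronic energy comes first: the step has a barrier that comes to 17.9 kcal/mol in electronic energy above the separate molecules. Next I turn to free energy. In the treatment of low modes after Grimme, each vibration's entropy lies between that of a harmonic oscillator and that of a free rotor, the softer the vibration the closer to the rotor, while zero-point energy and enthalpy stay harmonic. With that treatment the step has a barrier that comes to 33.1 kcal/mol in free energy (298 K, 1 atm, low modes after Grimme) above the isolated molecules. In free energy, the barrier from the separated molecules stands 15.2 kcal/mol higher than in electronic energy. The path started from one initial conformer.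

So far I counted from molecules apart. Now I take the two partners in the minimum they form together. How far apart do the two counts lie? From the partners' complex the electronic barrier is 10.6 kcal/mol higher than from the separated molecules. In electronic energy, this count gives the step a barrier that comes to 28.5 kcal/mol in electronic energy above the complex of the two partners. In free energy, the same count gives the step a barrier that comes to 28.5 kcal/mol in free energy above the complex of both partners. The potential approximates ωB97M-V with def2-TZVPD.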